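What happens, bond by bond, when this ring meets this alkene, and how high is the climb?

Good question, so let us take it slowly and begin with the reaction as drawn: `O=c1o[cH:7][cH:3][cH:1][cH:4]1.C[C:8](CO)=[CH2:5]>>C[C@:8]1(CO)[C@H:7]2OC(=O)[C@H:4]([CH:1]=[CH:3]2)[CH2:5]1`. Look at what sits on the reacting atoms. In the ring, C4 is bonded to the carbonyl carbon and C7 is bonded to the ring oxygen, while C1 and C3 lie between them. On the alkene, C5 is a terminal methylene and C8 carries a methyl group and a hydroxymethyl group. Two bonds form, C4-C5 and C7-C8. C5-C8 drops to a single bond, and C1-C3 rises to a double bond.

As drawn, from left to right, this step is a Diels-Alder reaction of a 2-pyrone with an alkene.

From the structures alone, a forecaster reasoned that the two new bonds would form through a single transition state, so the path should run in one stage. It thought that C8 with its two substituents would be the harder end to approach. The forecaster reasoned, probably wrongly, that the ring oxygen would push electron density onto C7; within the diene, that density goes mainly to C3 and C4. It mistook C4 beside the carbonyl for the more electrophilic end, which in this pyrone is C7, and so expected the methylene C5 to be the natural partner of C4. The forecaster concluded that C4-C5 would change before C7-C8. It reasoned that the ring would have to give up much of its delocalization. It expected the poorly activated alkene and the new quaternary centre to add to the barrier. The forecaster concluded that the gain in bonding would balance the loss of conjugation midway, so the transition state should be central.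

Now to the path itself, from the reactant end onward. For everything that comes, energies are given in electronic energy at B3LYP-D3(BJ)/def2-SVP in the gas phase and a barrier is counted from the complex of the two partners, unless something else is named. Charges are IAO charges and bond orders are Wiberg bond orders in the IAO basis.

Where does the transition state lie? The transition state comes at 46% of the stretch of the path in which the bonds change. The blind forecast that the transition state would be central does not hold: judged by how far the bond changes have come at the transition state, 39% on average (under 40% early, over 60% late), the transition state is early; the per cent of the stretch says where it lies on the way, which is another measure.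

The bonds to watch at this point are C4-C5 and C7-C8: at 46% of the stretch of the path in which the bonds change, the electronic energy at B3LYP-D3(BJ)/def2-SVP in the gas phase is 26.6 kcal/mol above the complex of the two partners, with C4-C5 at 2.25 Å (bond order 0.37), C7-C8 at 2.18 Å (0.38).

How high is the climb, then? The calculation gives a barrier that comes to 29.4 kcal/mol in electronic energy above the complex of the two partners at ωB97M-V/def2-TZVP//B3LYP-D3(BJ)/def2-SVP in the gas phase, beside a barrier that comes to 26.6 kcal/mol in electronic energy above the complex of the two partners at B3LYP-D3(BJ)/def2-SVP in the gas phase. The blind forecast of 27.0 kcal/mol for the barrier in electronic energy above the complex of the two partners at B3LYP-D3(BJ)/def2-SVP in the gas phase was 0.4 kcal/mol too high, which counts as a hit.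

How many stages does the path have? The blind forecast that the path would run in one stage holds: the path runs in one stage.

Concerning the sequence of the two new bonds, the forecast that C4-C5 would change before C7-C8 along the path stays open: the calculation does not settle it.

Then take C4-C5 and C7-C8 again: at 97% of the stretch of the path in which the bonds change, the electronic energy at B3LYP-D3(BJ)/def2-SVP in the gas phase is 6.3 kcal/mol below the complex of the two partners, with C4-C5 at 1.74 Å (bond order 0.88), C7-C8 at 1.66 Å (0.90).

The path goes on beyond the point at 97% of that stretch: the energy there is still 9.4 kcal/mol above the minimum at the product end of the path. The step comes with a reaction energy of -15.7 kcal/mol in electronic energy between the minima at the two ends of the path at B3LYP-D3(BJ)/def2-SVP in the gas phase.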